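The bonds change in a ring of six reacting atoms at the saddle point of this reaction: `[CH2:2]=[CH2:8].CC(C)(N)[NH:4][CH3:3]>>[CH3:8][CH3:2].CC(C)(N)[N:4]=[CH2:3]`. In this step two carbon-hydrogen bonds form, a carbon-hydrogen bond breaks, a hydrogen-nitrogen bond breaks, a carbon-nitrogen single bond becomes a double bond and a carbon-carbon double bond becomes a single bond; the steps of its class, steps that start from two molecules, taken from a public data set and computed anew, all share this pattern of bonds between the same elements. Of a structure only the changing bonds, and which of them have an atom in common, decide on membership; 10 non-hydrogen atoms is the largest member's size.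

Which molecules meet? One is ethene, `[CH2:2]=[CH2:8]`, in which C2 and C8 are joined by a double bond and each bears two hydrogens. The other is `CC(C)(N)[NH:4][CH3:3]`. Its N4 bears H4, the methyl carbon C3 and a central carbon, and that central carbon also carries two methyl groups and an amino group. C3 bears H3 and two further hydrogens.

Which atoms make up the ring, and what happens to each bond in it? At the saddle point the ring runs through H3, C2, C8, H4, N4 and C3. H3 leaves C3 for C2: C3-H3 breaks and C2-H3 forms. H4 leaves N4 for C8: N4-H4 breaks and C8-H4 forms. C3-N4 rises to a double bond, and C8-C2 drops to a single bond.

What is new in the products? Ethane, `[CH3:8][CH3:2]`, has C2 and C8 as two methyl groups, each with its new hydrogen. In `[CH2:3]=[N:4]C(C)(C)N`, C3 is a methylene end doubly bonded to N4, and N4 bears the central carbon as its one other neighbour.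

One level throughout, B3LYP-D3(BJ)/def2-SVP, gas phase, geometries and harmonic frequencies included; in this class two molecules meet at the saddle point; each barrier is taken from the separated molecules. No vibration is ever at rest; what all of them keep at absolute zero is the zero-point energy, and its change enters the barrier. This step's barrier goes from 33.7 kcal/mol in electronic energy to 30.7 kcal/mol with zero-point energy: by -3.0 kcal/mol. Among 51 steps of this class the correction runs from -3.7 kcal/mol to -2.8 kcal/mol in four cases of five, with -3.2 kcal/mol as its median; the step told here lies inside that range. To estimate a further step of this class, take 3.2 kcal/mol off its electronic barrier and expect to be within 0.5 kcal/mol, as for at least four in five counted steps. Applied here the rule yields 30.5 kcal/mol, the calculation 30.7 kcal/mol; that leaves 0.2 kcal/mol, which is inside the margin. B3LYP-D3(BJ)/def2-SVP puts this step's electronic barrier too low: on the same geometries ωB97M-V/def2-TZVP gives 43.3 kcal/mol.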